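`Clc1ccc([N:3]=[N+:1]=[N-:2])cc1.C1[CH:8]=[CH:4]1`

Notes to self on the azide plus cyclopropene addition. Two bonds have to be made: N3-C8 forms and N2-C4 forms. As drawn, nothing breaks outright. C8-C4 drops to a single bond, and so does N3-N1.

The partners are `[N-]=[N+]=Nc1ccc(Cl)cc1` and `C1=CC1`, and the product is `Clc1ccc(N2N=N[C@H]3C[C@H]32)cc1`. With labels the whole step is `Clc1ccc([N:3]=[N+:1]=[N-:2])cc1.C1[CH:8]=[CH:4]1>>Clc1ccc([N:3]2[N:1]=[N:2][C@H:4]3C[C@@H:8]23)cc1`. N3 is the nitrogen that carries the chlorophenyl ring, N1 is the middle nitrogen with the formal positive charge, and N2 is the terminal nitrogen with the formal negative charge. C8 and C4 are the two alkene carbons of the three-membered ring. In the product the new ring of three nitrogens and two carbons shares the C8-C4 edge with the cyclopropane. At the saddle point the reacting atoms N3, N1, N2, C4 and C8 form a ring of five atoms.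

Convention for everything below: the level is B3LYP-D3(BJ)/def2-SVP in the gas phase and the energies are given in electronic energy, unless something else is named; a barrier is counted from the separated molecules. The stationary points were optimised at that level only, and every other level named here is a single point on those structures.

Questions to keep in view. How high is the barrier at the geometry's own level? What does each other level give for the same saddle point? Which way does each shift go, and by how much?

For the barriers, on the geometries optimised at B3LYP-D3(BJ)/def2-SVP, the saddle point's and those of the minima on both sides, the barrier in electronic energy above the separated molecules in the gas phase comes to 8.8 kcal/mol at B3LYP-D3(BJ)/def2-SVP, 7.5 kcal/mol at B3LYP-D3(BJ)/6-31G(d), 11.6 kcal/mol at B3LYP-D3(BJ)/def2-TZVP, 12.6 kcal/mol at M06-2X/6-31G(d), 8.8 kcal/mol at PBE0-D3(BJ)/def2-SVP and 14.3 kcal/mol at ωB97M-V/def2-TZVP.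

Now the reaction energies, same order. At the geometry's own level the addition has a reaction energy of -54.3 kcal/mol in electronic energy between the separate, relaxed molecules of the two sides at B3LYP-D3(BJ)/def2-SVP in the gas phase. Next comes a reaction energy of -56.2 kcal/mol in electronic energy between the separate, relaxed molecules of the two sides at B3LYP-D3(BJ)/6-31G(d)//B3LYP-D3(BJ)/def2-SVP in the gas phase. Then there is a reaction energy of -48.4 kcal/mol in electronic energy between the separate, relaxed molecules of the two sides at B3LYP-D3(BJ)/def2-TZVP//B3LYP-D3(BJ)/def2-SVP in the gas phase. The following entry is a reaction energy of -60.1 kcal/mol in electronic energy between the separate, relaxed molecules of the two sides at M06-2X/6-31G(d)//B3LYP-D3(BJ)/def2-SVP in the gas phase. After that stands a reaction energy of -62.6 kcal/mol in electronic energy between the separate, relaxed molecules of the two sides at PBE0-D3(BJ)/def2-SVP//B3LYP-D3(BJ)/def2-SVP in the gas phase. The list closes with a reaction energy of -56.8 kcal/mol in electronic energy between the separate, relaxed molecules of the two sides at ωB97M-V/def2-TZVP//B3LYP-D3(BJ)/def2-SVP in the gas phase.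

Finally the shifts of the barrier against the geometry's own level. Going from B3LYP-D3(BJ)/def2-SVP to B3LYP-D3(BJ)/6-31G(d)//B3LYP-D3(BJ)/def2-SVP, in electronic energy in the gas phase, lowers the barrier, counted from the separated molecules, by 1.3 kcal/mol. Going from B3LYP-D3(BJ)/def2-SVP to B3LYP-D3(BJ)/def2-TZVP//B3LYP-D3(BJ)/def2-SVP, in electronic energy in the gas phase, raises the barrier, counted from the separated molecules, by 2.8 kcal/mol. Going from B3LYP-D3(BJ)/def2-SVP to M06-2X/6-31G(d)//B3LYP-D3(BJ)/def2-SVP, in electronic energy in the gas phase, raises the barrier, counted from the separated molecules, by 3.8 kcal/mol. Going from B3LYP-D3(BJ)/def2-SVP to PBE0-D3(BJ)/def2-SVP//B3LYP-D3(BJ)/def2-SVP, in electronic energy in the gas phase, moves the barrier, counted from the separated molecules, by 0.0 kcal/mol, which counts as about the same. Going from B3LYP-D3(BJ)/def2-SVP to ωB97M-V/def2-TZVP//B3LYP-D3(BJ)/def2-SVP, in electronic energy in the gas phase, raises the barrier, counted from the separated molecules, by 5.5 kcal/mol.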